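Look at the labels in `C/[N:1]=[N+:6](\C)[N-:7]C(=O)C(F)(F)F.C/[CH:4]=[CH:5]\C>>C[N:1]1[N:6](C)[N:7](C(=O)C(F)(F)F)[C@H:5](C)[C@@H:4]1C`: the bonds to make are N1-C4 and N7-C5. No bond is cut outright in the drawing. C4-C5 drops to a single bond, and N1-N6 drops to a single bond. The step drawn here, read from left to right, is a 1,3-dipolar cycloaddition of an azimine to an alkene. The azimine is `C/[N:1]=[N+:6](\C)[N-:7]C(=O)C(F)(F)F`, a chain of three nitrogens. N1 carries a methyl group and a double bond to N6. N6, the middle nitrogen, carries another methyl group and the formal plus charge. N7, at the other end of the chain, carries the formal minus charge and a trifluoroacetyl group, bonded through its carbonyl carbon. The alkene is `C/[CH:4]=[CH:5]\C`, with C4 and C5 each carrying one methyl group and one hydrogen, and the two methyl groups cis across the double bond. The product is `C[C@@H:5]1[C@H:4](C)[N:1](C)[N:6](C)[N:7]1C(=O)C(F)(F)F`, a saturated five-membered ring made up of N1, N6, N7, C5 and C4. Both formal charges are gone from this drawing, and C4 and C5 are now stereocentres, each still holding its methyl group. At the saddle point the reacting atoms form a ring of five atoms, and the transition state is endo, with methyl as the reference group. Barriers are heights above the separated molecules; one level serves throughout, B3LYP-D3(BJ)/def2-SVP, and the energies are electronic; nothing was optimised in a solvent model: the gas-phase geometries are kept, and the energy in such a model is computed on them as they are. From the gas phase to a conductor-like polarizable continuum model of toluene this step's barrier goes from 5.8 kcal/mol to 8.4 kcal/mol; the shift with the change of medium is +2.6 kcal/mol. With 203 steps of this class counted, the median shift of the barrier is +2.3 kcal/mol; eight of ten lie between +1.0 kcal/mol and +3.5 kcal/mol; this step belongs to those counted and lies within that span. As for a further step of this class, the barrier in the gas phase plus 2.3 kcal/mol serves as the estimate of the one in the conductor-like model of toluene, plus or minus 1.3 kcal/mol (so far does the span reach from its median); the margin takes up the spread of the shift: how near a continuum model comes to a real solvent is another matter; more than half of the median shift is margin here (1.3 kcal/mol of 2.3 kcal/mol): the direction carries to a further step, the size much less so. For the step at hand, 5.8 kcal/mol plus 2.3 kcal/mol gives 8.1 kcal/mol, while the conductor-like model of toluene gives 8.4 kcal/mol; the two lie 0.3 kcal/mol apart, inside the margin; the barrier in the gas phase, left as it is, lies 2.6 kcal/mol from the value computed in the conductor-like model of toluene. B3LYP-D3(BJ)/def2-SVP puts this step's gas-phase barrier too low: on the same geometries ωB97M-V/def2-TZVP gives 13.4 kcal/mol.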